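What stands on the reacting atoms? The step is drawn as `Clc1ccc(-[n:3]2[n:9][n:4][c:5](-c3ccccc3)[n:6]2)cc1>>Clc1ccc([N-:3][N+:6]#[C:5]c2ccccc2)cc1.[N:9]#[N:4]`. The five-membered ring on the left holds N3, N9, N4, C5 and N6. N3 carries the para-chlorophenyl group and C5 carries the phenyl group, while N9, N4 and N6 carry no group at all.

As drawn, from left to right, this step is a loss of dinitrogen from a 2,5-disubstituted tetrazole to a nitrile imine.

Which bonds change? C5-N4 and N3-N9 break, and no new bond forms. N9 and N4 leave the ring as one small molecule, and N9-N4 rises to a triple bond. C5-N6 rises to a triple bond as well. On the right, N3 bears a formal negative charge and N6 a formal positive one, with both aryl groups still in place.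

How high should the climb be, and where should it end? The forecaster reasoned that two ring bonds would have to stretch considerably before dinitrogen is released. It thought that the stabilisation of the ring would be given up on the way to the top. The forecaster expected the two aryl groups to lower the transition state somewhat by delocalizing charge. It concluded with one figure for the barrier. The forecaster reasoned that the strong triple bond of dinitrogen would be set against the weak nitrogen-nitrogen bond and the charge separation of the nitrile imine. It expected the fragmentation to be uphill in electronic energy, and it concluded with a second figure.

What does the calculation give for the barrier? Unless something else is named, an energy here is an electronic energy at ωB97M-V/def2-TZVP on geometries from B3LYP-D3(BJ)/def2-SVP in the gas phase, and a barrier is counted from the reactant at its lowest located minimum. The step then has a 46.6 kcal/mol barrier in electronic energy above the reactant at its lowest located minimum at ωB97M-V/def2-TZVP//B3LYP-D3(BJ)/def2-SVP in the gas phase. The blind forecast of 41.0 kcal/mol for the barrier in electronic energy above the reactant at its lowest located minimum at ωB97M-V/def2-TZVP//B3LYP-D3(BJ)/def2-SVP in the gas phase was 5.6 kcal/mol too low.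

From where is the climb counted? The end of the path is a starting point of its own, and it gives a 46.6 kcal/mol barrier in electronic energy above the minimum at the reactant end of the path at ωB97M-V/def2-TZVP//B3LYP-D3(BJ)/def2-SVP in the gas phase.

What does the choice of level do to the number? With the saddle point and the minima on both sides kept as optimised at B3LYP-D3(BJ)/def2-SVP, the barrier in electronic energy above the reactant at its lowest located minimum in the gas phase comes to 38.1 kcal/mol at B3LYP-D3(BJ)/def2-SVP, 34.5 kcal/mol at B3LYP-D3(BJ)/def2-TZVP, 44.3 kcal/mol at PBE0-D3(BJ)/def2-TZVP, 49.6 kcal/mol at ωB97X-D/def2-SVP and 46.6 kcal/mol at ωB97M-V/def2-TZVP. Each of these can also be read against the level of the geometry. With the functional kept, in electronic energy in the gas phase, the change from B3LYP-D3(BJ)/def2-SVP to B3LYP-D3(BJ)/def2-TZVP//B3LYP-D3(BJ)/def2-SVP lowers the barrier, counted from the reactant at its lowest located minimum, by 3.6 kcal/mol. With a change of functional, in electronic energy in the gas phase, the change from B3LYP-D3(BJ)/def2-SVP to PBE0-D3(BJ)/def2-TZVP//B3LYP-D3(BJ)/def2-SVP raises the barrier, counted from the reactant at its lowest located minimum, by 6.2 kcal/mol. The remaining entry gives a shift of its own: in electronic energy in the gas phase, the change from B3LYP-D3(BJ)/def2-SVP to ωB97X-D/def2-SVP//B3LYP-D3(BJ)/def2-SVP raises the barrier, counted from the reactant at its lowest located minimum, by 11.5 kcal/mol.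

What does a surrounding continuum do to the barrier? Going from the gas phase to a conductor-like polarizable continuum model of acetonitrile at B3LYP-D3(BJ)/def2-SVP, in electronic energy, raises the barrier, counted from the reactant at its lowest located minimum, by 1.3 kcal/mol, and going from the gas phase to the SMD (solvation model based on density) continuum model of acetonitrile at B3LYP-D3(BJ)/def2-SVP, in electronic energy, raises the barrier, counted from the reactant at its lowest located minimum, by 2.3 kcal/mol. For the second medium, going from the gas phase to a conductor-like polarizable continuum model of toluene at B3LYP-D3(BJ)/def2-SVP, in electronic energy, moves the barrier, counted from the reactant at its lowest located minimum, by 0.8 kcal/mol, which counts as about the same, and going from the gas phase to the SMD (solvation model based on density) continuum model of toluene at B3LYP-D3(BJ)/def2-SVP, in electronic energy, raises the barrier, counted from the reactant at its lowest located minimum, by 1.7 kcal/mol.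

Where does the step lead? The path ends with a 20.4 kcal/mol reaction energy in electronic energy between the minima at the two ends of the path at ωB97M-V/def2-TZVP//B3LYP-D3(BJ)/def2-SVP in the gas phase. The geometry's own level gives an 18.1 kcal/mol reaction energy in electronic energy between the minima at the two ends of the path at B3LYP-D3(BJ)/def2-SVP in the gas phase. The two sides have a 22.2 kcal/mol reaction energy in electronic energy between the separate, relaxed molecules of the two sides at ωB97M-V/def2-TZVP//B3LYP-D3(BJ)/def2-SVP in the gas phase. The blind forecast of 18.0 kcal/mol for the reaction energy in electronic energy between the separate, relaxed molecules of the two sides at ωB97M-V/def2-TZVP//B3LYP-D3(BJ)/def2-SVP in the gas phase was 4.2 kcal/mol too low.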